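`C[C@@:9]1(C(F)(F)F)[CH2:5][C:6](=O)[O:7]1`

Two groups sit on C9 of the lactone `C[C@@:9]1(C(F)(F)F)[CH2:5][C:6](=O)[O:7]1`, a methyl group and a trifluoromethyl group, and C9 is drawn as a stereocentre. Next to it stands C5, a methylene carbon with two hydrogens, and beside that C6, the carbonyl carbon of the ester group, whose ring oxygen is O7. The step as drawn is `C[C@@:9]1(C(F)(F)F)[CH2:5][C:6](=O)[O:7]1>>C[C:9](C(F)(F)F)=[CH2:5].O=[C:6]=[O:7]`. The step drawn here, read from left to right, is a loss of carbon dioxide from a beta-lactone ([2+2] cycloreversion to an alkene).

The reactant side is one molecule, a lactone with a four-membered ring. The product side holds two molecules, the alkene `C[C:9](C(F)(F)F)=[CH2:5]` and carbon dioxide `O=[C:6]=[O:7]`. Two bonds break. C5-C6 breaks, which parts the carbonyl carbon from the methylene carbon. C9-O7 breaks, which parts the ring oxygen from the carbon that bears the two groups. No bond forms between atoms that were apart in the ring: the atoms joined on the product side are neighbours in the reactant already. C5-C9 rises to a double bond, with C5 as the methylene end of the alkene and C9 as its substituted end. O7-C6 rises to a double bond, and C6 then carries two double bonds to oxygen, one to O7 and one to the former carbonyl oxygen. The stereocentre at C9 is gone on the product side, where C9 is an alkene carbon.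

For both reaction energies the reactant side's energy is taken off the product side's: a difference between the separate, relaxed molecules of the two sides; in this class one molecule becomes two; a single level serves throughout, B3LYP-D3(BJ)/def2-SVP in the gas phase, for geometries and harmonic frequencies too. The correction of this step is -2.7 kcal/mol: its reaction energy is -8.8 kcal/mol in electronic energy and -11.5 kcal/mol with zero-point energy. Every vibration keeps some energy even at absolute zero, its zero-point energy; where one molecule splits, some of its vibrations turn into translation and rotation of the two parts, which takes from the product side's zero-point energy. Whatever the class, over 8,144 computed steps in which one molecule becomes two, the largest with 24 non-hydrogen atoms, around a median of -3.8 kcal/mol, four in five of the corrections lie from -5.0 kcal/mol to -2.4 kcal/mol; for any such step of a class not counted here: take 3.8 kcal/mol off its electronic reaction energy; margin 1.4 kcal/mol. In this class by itself 172 steps are counted: a median correction of -2.6 kcal/mol, with four in five from -3.2 kcal/mol to -2.3 kcal/mol; the step told here stands inside that range. For a further step of the class: take 2.6 kcal/mol off its electronic reaction energy to obtain the one with zero-point energy; margin 0.6 kcal/mol, that range's farthest reach from its median; the two margins come from how far the corrections scatter; the error of the level itself is in neither. The coarser rule, worked on this step, gives -12.6 kcal/mol where the calculation has -11.5 kcal/mol: 1.1 kcal/mol apart, inside the coarser rule's margin of 1.4 kcal/mol. With the class known, -8.8 kcal/mol less 2.6 kcal/mol comes to -11.4 kcal/mol, which leaves 0.1 kcal/mol to the computed -11.5 kcal/mol, inside the class's margin of 0.6 kcal/mol; of the two the class's rule lands nearer.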